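The forecaster had the drawn structures, the list of bonds that change and the questions, and no number from any calculation. The reactant is `[CH3:3][C@H:7]1CN[C@H:2]1[C:1]#[N:6]`, a four-membered ring with one nitrogen in it, a methyl group on C7 and a cyano group on the neighbouring ring carbon C2. The product is `C1=CNCCCN=1`, a seven-membered ring. With labels the step reads `C1N[C@@H:2]([C:1]#[N:6])[C@H:7]1[CH3:3]>>C1N[CH:2]=[C:1]=[N:6][CH2:3][CH2:7]1`.

The drawings alone say what has to change. The ring bond C7-C2 breaks. The methyl bond C3-H3 breaks, and the new bond C7-H3 forms, so the hydrogen sits on the neighbouring carbon in the product. The bond C3-N6 forms and takes the cyano group into the new ring. In the drawings C1-N6 drops to a double bond and C2-C1 rises to a double bond, which gives a cumulated unit of two carbons and a nitrogen inside the ring.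

The forecaster reasoned that a rearrangement of this kind has no good polar or pericyclic template. It thought that moving a hydrogen between two saturated carbons should be costly in its own right, since the hydrogen would have to bridge two tetrahedral centres. It reasoned that the methyl carbon would have to swing round to reach the nitrogen, and that the cyano group would have to bend to meet it. Opening the small ring was expected to help somewhat. The forecaster judged that the cumulated unit in a medium ring would be an uncomfortable arrangement, so the product should lie above the reactant. On that footing it expected a very high barrier. It also expected a transition state close to the product in character, with the methyl bond to hydrogen clearly stretched and the ring bond for the larger part severed.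

Bond orders (Wiberg, IAO basis) and IAO charges are ours, at B3LYP-D3(BJ)/def2-SVP on the geometries of the data set of Grambow, Pattanaik and Green, as is any energy named at that level. The saddle point and the energies at ωB97X-D3/def2-TZVP are that set's own: electronic energies in the gas phase, each side as the set optimised it. The set checked that the motion of the imaginary mode fits the bonds that change, and it reports no path followed down from the saddle point.

At the saddle point the reacting atoms form a ring of six atoms, and the calculation gives C7-H3 at 1.28 Å and C3-N6 at 2.30 Å and C3-H3 at 1.39 Å and C7-C2 at 2.30 Å at the transition state. For reference, the calculation gives a C3-H3 distance of 1.09 Å in the reactant and a C7-C2 distance of 1.56 Å. On the product side it gives a C7-H3 distance of 1.09 Å in the product and a C3-N6 distance of 1.48 Å.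

The bond orders describe the same picture in another currency. For the two bonds to hydrogen the calculation gives C7-H3 with a bond order of 0.51 at the transition state and C3-H3 with a bond order of 0.39. For the two bonds of the skeleton it gives C7-C2 with a bond order of 0.25 and C3-N6 with a bond order of 0.25. The cyano group shows C1-N6 with a bond order of 2.48 and C2-C1 with a bond order of 1.39. On how far each breaking bond has come: C3-H3 has made 60% of its change in bond order, and C7-C2 has made 74% of its change in bond order. On the forming bonds: C7-H3 has made 53% of its change in bond order, and C3-N6 has made 26% of its change in bond order. On the hydrogen transfer and the ring closure: at the transition state, C7-H3 is further along than C3-N6. As an overall figure, on average the four forming and breaking bonds stand at 53% of their change in bond order at the transition state.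

The charges show where electron density sits. For the carbon that bears the cyano group the calculation gives C2 with a charge of -0.03 e in the reactant and C2 with a charge of -0.23 e at the transition state. For the nitrile nitrogen it gives N6 with a charge of -0.23 e in the reactant and N6 with a charge of -0.34 e at the transition state. The methyl carbon appears as C3 with a charge of -0.40 e in the reactant and C3 with a charge of -0.22 e at the transition state.

Now the energies. The calculation gives a barrier of 94.2 kcal/mol above the reactant. For the step as a whole it gives a reaction energy that comes to 28.1 kcal/mol. For the way back it gives a reverse barrier of 66.1 kcal/mol above the product.

That leaves the four items, one at a time. On the barrier: the blind forecast of 92.0 kcal/mol for the barrier was 2.2 kcal/mol too low. On the methyl bond to hydrogen: the blind forecast of 1.35 Å for C3-H3 at the transition state was 0.04 Å too short, which counts as a hit. On the ring bond: the forecast of 2.15 Å for C7-C2 was 0.15 Å too short, which counts as a hit. On the character of the saddle point: the blind forecast that the transition state would be late does not hold: the transition state is central.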